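The step `CC(=O)OC[C:1]1=[CH:9][C@H:3]([SiH3:7])[CH:5]=[CH:4]1>>CC(=O)OC[C:1]1=[CH:4][C@@H:5]([SiH3:7])[CH:3]=[CH:9]1` has to make one bond and break one: Si7-C5 forms and Si7-C3 breaks. Both drawn structures contain a five-membered carbon ring with an ester side chain. C3 and C5 are neighbours in that ring, and the silyl group passes from one to the other. The ring's double bonds shift as well: C3-C9 and C4-C1 rise to double bonds, while C5-C4 and C1-C9 drop to single bonds. The step drawn here, read from left to right, is a [1,5]-sigmatropic shift of a silyl group around a cyclopentadiene ring. Read without the labels, reactant and product differ only in the handedness of the ring carbon bearing silicon.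

How high is the saddle point on the way, and what does that height become when the kind of energy or the zero of the count changes? As a convention, energies are given in electronic energy at ωB97M-V/def2-TZVP//B3LYP-D3(BJ)/def2-SVP in the gas phase, unless something else is named, and a barrier is counted from the reactant at its lowest located minimum. On that footing the calculation finds a barrier of 12.4 kcal/mol in electronic energy above the reactant at its lowest located minimum at ωB97M-V/def2-TZVP//B3LYP-D3(BJ)/def2-SVP in the gas phase.

The bare electronic energy is only the start of a ladder of energy kinds. With zero-point energy included, the saddle point stands at a barrier of 12.3 kcal/mol in electronic energy with zero-point energy above the reactant at its lowest located minimum at ωB97M-V/def2-TZVP//B3LYP-D3(BJ)/def2-SVP in the gas phase. The enthalpy of activation is the difference in enthalpy between the transition state and the reactant, each with its thermal energy included. The next rung is enthalpy, with a barrier of 11.8 kcal/mol in enthalpy above the reactant at its lowest located minimum at ωB97M-V/def2-TZVP//B3LYP-D3(BJ)/def2-SVP in the gas phase. Free energy comes next, and the calculation reaches a barrier of 13.2 kcal/mol in free energy (harmonic, 1 atm) above the reactant at its lowest located minimum at ωB97M-V/def2-TZVP//B3LYP-D3(BJ)/def2-SVP in the gas phase. For the size of that step, going from electronic energy to free energy (harmonic, 1 atm) at B3LYP-D3(BJ)/def2-SVP in the gas phase moves the barrier, counted from the reactant at its lowest located minimum, by 0.7 kcal/mol, which counts as about the same. A change of standard state brings a barrier of 13.2 kcal/mol in free energy (harmonic, 1 M) above the reactant at its lowest located minimum at ωB97M-V/def2-TZVP//B3LYP-D3(BJ)/def2-SVP in the gas phase. A different treatment of the low modes brings a barrier of 12.9 kcal/mol in free energy (low modes after Grimme, 1 atm) above the reactant at its lowest located minimum at ωB97M-V/def2-TZVP//B3LYP-D3(BJ)/def2-SVP in the gas phase. With the change of standard state on top of that treatment, the value is a barrier of 12.9 kcal/mol in free energy (low modes after Grimme, 1 M) above the reactant at its lowest located minimum at ωB97M-V/def2-TZVP//B3LYP-D3(BJ)/def2-SVP in the gas phase.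

From where is the count taken? One molecule enters the step, so there are no partners to separate. All the values so far start from the reactant at its lowest located minimum. The minimum at the reactant end of the path is a starting point of its own, and from it the calculation counts a barrier of 12.6 kcal/mol in electronic energy above the minimum at the reactant end of the path at ωB97M-V/def2-TZVP//B3LYP-D3(BJ)/def2-SVP in the gas phase.

Where does the step lead? The path ends with a reaction energy of 0.1 kcal/mol in electronic energy between the minima at the two ends of the path at ωB97M-V/def2-TZVP//B3LYP-D3(BJ)/def2-SVP in the gas phase. The calculation also has a reaction energy of -0.1 kcal/mol in electronic energy between the minima at the two ends of the path at B3LYP-D3(BJ)/def2-SVP in the gas phase.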